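`C[C:5](Cl)=[C:6]=O.CC(C)[CH:9]=[C:1]=O>>CC(C)[C@H:9]1[C:6](=O)[C@@:5](C)(Cl)[C:1]1=O`

`CC[C:5](C)=[C:6]=O.CC(C)[CH:9]=[C:1]=O>>CC[C@:5]1(C)[C:6](=O)[C@H:9](C(C)C)[C:1]1=O`

The pair shown is made of two reactions of a single class: from left to right as drawn, a [2+2] cycloaddition of two ketenes to a cyclobutane-1,3-dione each time.

Both reactions share one left-hand molecule, `CC(C)[CH:9]=[C:1]=O`, a ketene in which C9 carries a hydrogen and an isopropyl group and is doubly bonded to C1. The other left-hand molecule is also a ketene, with C5 doubly bonded to C6 and carrying a methyl group: in the chloro member it is `C[C:5](Cl)=[C:6]=O`, with chlorine as the further substituent on C5, and in the ethyl member it is `CC[C:5](C)=[C:6]=O`, with an ethyl group there. Each right-hand side is one molecule built on a four-membered carbon ring, `CC(C)[C@H:9]1[C:6](=O)[C@@:5](C)(Cl)[C:1]1=O` for the chloro member and `CC[C@:5]1(C)[C:6](=O)[C@H:9](C(C)C)[C:1]1=O` for the ethyl member. The ring links C5 to C6, C6 to C9, C9 to C1 and C1 to C5. In both reactions the right-hand side has two bonds that the left-hand side lacks, C5-C1 and C6-C9. Of the double bonds on the left, C5-C6 drops to a single bond and C9-C1 drops to a single bond. The one group changed from member to member stands on C5: chlorine in the chloro member, ethyl in the ethyl member. On each side of each reaction it sits on C5 itself, an atom whose bonds change.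

One definition serves both members: right-hand side less left-hand side, taken between the separate, relaxed molecules of the two sides; the structures of reactants and products were optimised once, at B3LYP-D3(BJ)/def2-SVP, and both levels use them; reaction energies are ranked with their signs, the more negative being the lower, and not ranked at 1.0 kcal/mol or less apart; the four reaction energies are electronic energies, computed for the gas phase. At B3LYP-D3(BJ)/def2-SVP the chloro member shows a reaction energy of -36.1 kcal/mol, the ethyl member one of -33.3 kcal/mol: the chloro member is lower in reaction energy by 2.8 kcal/mol. The reaction energies at ωB97M-V/def2-TZVP are -34.8 kcal/mol (the chloro member) and -32.3 kcal/mol (the ethyl member); the two differ by 2.5 kcal/mol, with the chloro member the lower. The difference, the ethyl member's reaction energy less the chloro member's, is itself a reaction energy: that of a formal exchange, the ethyl member's reaction run forwards and the chloro member's run backwards. The chloro member's reaction energy shifts by +1.3 kcal/mol between B3LYP-D3(BJ)/def2-SVP and ωB97M-V/def2-TZVP; the ethyl member's shifts by +1.0 kcal/mol; the difference reads +2.8 kcal/mol at B3LYP-D3(BJ)/def2-SVP and +2.5 kcal/mol at ωB97M-V/def2-TZVP and so changes by 0.3 kcal/mol. For 31 pairs from 32 reactions of the class, the median shift of a reaction energy is 0.6 kcal/mol in size, the median change of a difference 0.7 kcal/mol; eight in ten differences change by 1.4 kcal/mol or less; a lower member can be named at B3LYP-D3(BJ)/def2-SVP in 25 pairs: at ωB97M-V/def2-TZVP the same member is lower in 24, the other in none, and the call is too close in 1; that count includes this pair. If a further pair from the class is to be judged, take the difference as it stands at B3LYP-D3(BJ)/def2-SVP and use that value at ωB97M-V/def2-TZVP: eight pairs out of ten stay within 1.4 kcal/mol; the ranking is kept in 24 of 25 ranked pairs; for a single reaction energy the median shift, 0.6 kcal/mol, is not above the 0.7 kcal/mol by which a difference changes; agreement between the two settings is counted; the accuracy of either level is a separate matter. In this pair the difference changes by 0.3 kcal/mol, within the rule's 1.4 kcal/mol; at B3LYP-D3(BJ)/def2-SVP as at ωB97M-V/def2-TZVP, the lower reaction energy belongs to the chloro member.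

How often such an estimate holds was counted on some computed cases of the class; for further cases it may hold less often.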